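In `Fc1cc(F)cc([C:3]([CH:9]=[C:5]=[O:2])=[O:6])c1.CO[C:8]#[CH:7]>>CO[c:8]1[o:6][c:3](-c2cc(F)cc(F)c2)[cH:9][c:5](=[O:2])[cH:7]1` two bonds have to be made, O6-C8 and C5-C7, and no bond is drawn as broken outright. O6 is the carbonyl oxygen on C3, and C5 is the central carbon of the ketene unit, joined to C9 and to O2. In the alkyne, C8 carries the methoxy group and C7 carries the hydrogen. Making O6-C8 and C5-C7 therefore links O6, C3, C9, C5, C7 and C8 into a ring of six atoms. Inside that ring the drawn bonds change as well: O6-C3 drops to a single bond, C9-C5 drops to a single bond, and C3-C9 rises to a double bond. C8-C7, a triple bond in the alkyne, is a double bond in the product. The step drawn here, read from left to right, is a [4+2] cycloaddition of an alpha-oxoketene with an alkyne to a 4H-pyran-4-one.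

The saddle point of this step and the minima on both sides were optimised at B3LYP-D3(BJ)/def2-SVP; each of the other levels is a single point on those geometries. How high does the saddle point stand at each level, and how far apart do the levels lie for this one step? The level is B3LYP-D3(BJ)/def2-SVP in the gas phase and the energies are given in electronic energy, unless something else is named; a barrier is counted from the separated molecules.

Here the calculation assigns the step a barrier in electronic energy above the separated molecules at B3LYP-D3(BJ)/def2-SVP in the gas phase that comes to 2.5 kcal/mol. The single point at the next level yields a barrier in electronic energy above the separated molecules at B3LYP-D3(BJ)/6-31G(d)//B3LYP-D3(BJ)/def2-SVP in the gas phase that comes to 1.1 kcal/mol, and from the complex it yields a barrier in electronic energy above the complex of the two partners at B3LYP-D3(BJ)/6-31G(d)//B3LYP-D3(BJ)/def2-SVP in the gas phase that comes to 7.7 kcal/mol. One caution: in a basis of this size each partner borrows the other's basis functions once the two are close, which lowers the complex and the transition state by a few kcal/mol against the separated molecules (basis-set superposition). What do the remaining levels give for the same saddle point? The next single point brings a barrier in electronic energy above the separated molecules at PBE0-D3(BJ)/def2-TZVP//B3LYP-D3(BJ)/def2-SVP in the gas phase that comes to 4.8 kcal/mol. Then comes a barrier in electronic energy above the separated molecules at ωB97X-D/6-311+G(d,p)//B3LYP-D3(BJ)/def2-SVP in the gas phase that comes to 8.5 kcal/mol. The series closes with a barrier in electronic energy above the separated molecules at ωB97X-D/def2-TZVP//B3LYP-D3(BJ)/def2-SVP in the gas phase that comes to 9.7 kcal/mol.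

Now the other end of the path. The two reactants `O=C=CC(=O)c1cc(F)cc(F)c1` and `C#COC` stand on one side and `COc1cc(=O)cc(-c2cc(F)cc(F)c2)o1` on the other; what lies between them in energy at each level? The computed starting value is a reaction energy in electronic energy between the separate, relaxed molecules of the two sides at B3LYP-D3(BJ)/def2-SVP in the gas phase that comes to -75.9 kcal/mol. The levels then follow in the same sequence as the barriers, beginning with a reaction energy in electronic energy between the separate, relaxed molecules of the two sides at B3LYP-D3(BJ)/6-31G(d)//B3LYP-D3(BJ)/def2-SVP in the gas phase that comes to -77.4 kcal/mol. Next stands a reaction energy in electronic energy between the separate, relaxed molecules of the two sides at PBE0-D3(BJ)/def2-TZVP//B3LYP-D3(BJ)/def2-SVP in the gas phase that comes to -78.2 kcal/mol. The final pair of single points gives a reaction energy in electronic energy between the separate, relaxed molecules of the two sides at ωB97X-D/6-311+G(d,p)//B3LYP-D3(BJ)/def2-SVP in the gas phase that comes to -70.4 kcal/mol and a reaction energy in electronic energy between the separate, relaxed molecules of the two sides at ωB97X-D/def2-TZVP//B3LYP-D3(BJ)/def2-SVP in the gas phase that comes to -71.1 kcal/mol.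

The barriers can now be set beside the value at the level of the geometries, one level at a time. How large is each shift, and in which direction does it go? In the sequence used above, set against B3LYP-D3(BJ)/def2-SVP, B3LYP-D3(BJ)/6-31G(d)//B3LYP-D3(BJ)/def2-SVP lowers the barrier, counted from the separated molecules, by 1.5 kcal/mol, both in electronic energy in the gas phase. For the next level, set against B3LYP-D3(BJ)/def2-SVP, PBE0-D3(BJ)/def2-TZVP//B3LYP-D3(BJ)/def2-SVP raises the barrier, counted from the separated molecules, by 2.3 kcal/mol, both in electronic energy in the gas phase. Then, set against B3LYP-D3(BJ)/def2-SVP, ωB97X-D/6-311+G(d,p)//B3LYP-D3(BJ)/def2-SVP raises the barrier, counted from the separated molecules, by 6.0 kcal/mol, both in electronic energy in the gas phase. Last in the series, set against B3LYP-D3(BJ)/def2-SVP, ωB97X-D/def2-TZVP//B3LYP-D3(BJ)/def2-SVP raises the barrier, counted from the separated molecules, by 7.1 kcal/mol, both in electronic energy in the gas phase.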